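Problem. Consider the rearrangement `C=[C:7]1[C@@H:3](N)[C:5]1(C)C>>C=[CH:7][C:3](N)=[C:5](C)C`, in which the reactant `C=C1[C@@H](N)C1(C)C` gives the single product `C=CC(N)=C(C)C`. How high is the barrier, and what is the reaction energy? On the convention in which both are wanted: unless something else is named, an energy here is an electronic energy at B3LYP-D3/TZVP in the gas phase, and a barrier is counted from the reactant as the data set optimised it on its own. Bond orders and charges are ours, at B3LYP-D3(BJ)/def2-SVP on the geometries of the RGD1 data set; the energies are that set's own, at B3LYP-D3/TZVP; the set assigned the saddle point to this reaction with a trained classifier, and it reports no path followed from it at a DFT level. The data set lists this step in the opposite direction: the side told here as the reactant is the one that it lists as the product, and the barrier told here is counted from the data set's own energies of the saddle point and of that side.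

Solution. What does the reactant look like? It holds a three-membered ring made of C7, C3 and C5. C7 carries a methylene group outside the ring through a double bond. C3 carries the amino group and the hydrogen H3. C5 carries two methyl groups.

What does the product look like? There is no ring. C7 now bears the former H3 and keeps its double bond to the methylene group. C3 keeps the amino group and is drawn with a double bond to C5, which keeps its two methyl groups. The carbon chain is thus a diene with C7 and C3 joined by a single bond.

Which bonds must change between the two pictures? The ring bond C5-C7 breaks. The bond C3-H3 breaks, and the bond C7-H3 forms. The bond C3-C5 rises to a double bond. The bond between C7 and C3 stays, so H3 changes place between two neighbouring carbon atoms.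

What kind of transition state does this ask for? The reacting atoms H3, C3, C5 and C7 form a ring of four atoms. One saddle point has to hold both the shift of the hydrogen and the opening of the ring.

Where does H3 stand at the saddle point, and how wide is the ring opened? The geometry shows 1.22 Å for C3-H3 and 2.57 Å for C5-C7 and 1.38 Å for C7-H3 at the transition state.

How much bonding is left in each contact? On the meaning of the words used next: charges are IAO charges and bond orders are Wiberg bond orders in the IAO basis, at B3LYP-D3(BJ)/def2-SVP on the data set's geometries. For the hydrogen the calculation gives a bond order of 0.49 for C3-H3 at the transition state and a bond order of 0.37 for C7-H3. For the carbon skeleton it gives a bond order of 0.30 for C5-C7 and a bond order of 1.39 for C3-C5.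

How far has each bond come in its own change? For the ring bond, C5-C7 has made 61% of its change in bond order. For the two bonds to hydrogen, C3-H3 has made 46% of its change in bond order, and C7-H3 has made 39% of its change in bond order.

How does the ring opening compare with the hydrogen shift? On the breaking bonds, C5-C7 is further along than C3-H3 at the transition state. On the ring bond and the new bond, at the transition state, C5-C7 is further along than C7-H3.

Where does the saddle point stand between the two sides? By the calculation, on average the three forming and breaking bonds stand at 48% of their change in bond order at the transition state, and the saddle point is central.

Does the shifting hydrogen carry charge? The calculation gives H3 with a charge of 0.28 e at the transition state and C7 with a charge of -0.22 e.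

How high is the barrier? The calculation gives a barrier in electronic energy at B3LYP-D3/TZVP in the gas phase (above the reactant as the data set optimised it on its own) that comes to 68.6 kcal/mol.

What is the balance between ring and diene? The calculation gives a reaction energy in electronic energy at B3LYP-D3/TZVP in the gas phase (between the molecules of the two sides, each as the data set optimised it on its own) that comes to -24.8 kcal/mol.

What does the way back cost? The calculation gives a 93.5 kcal/mol reverse barrier in electronic energy at B3LYP-D3/TZVP in the gas phase (above the product as the data set optimised it on its own).

In short: a barrier of 68.6 kcal/mol in electronic energy at B3LYP-D3/TZVP in the gas phase (above the reactant as the data set optimised it on its own); a reaction energy of -24.8 kcal/mol in electronic energy at B3LYP-D3/TZVP in the gas phase (between the molecules of the two sides, each as the data set optimised it on its own).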